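`CC[C:3](C)=[N+:2]=[N-:1].FC(F)(F)[C:4]#[CH:7]`

I start with the bonds. Two bonds have to be made: C3-C7 forms and N1-C4 forms. Nothing is cut outright. The rest is a shuffle of bond orders inside the two partners.

Let me lay out the pieces. One partner is `CC[C:3](C)=[N+:2]=[N-:1]`. C3 carries an ethyl group and a methyl group. It is double-bonded to N2, which bears the formal positive charge. N2 is double-bonded to N1, the terminal nitrogen with the formal negative charge. The other partner is `FC(F)(F)[C:4]#[CH:7]`. C4 carries the trifluoromethyl group. C7 is the end with the hydrogen. A triple bond joins them.

The product is `CC[C@:3]1(C)[N:2]=[N:1][C:4](C(F)(F)F)=[CH:7]1`. I read the ring atom by atom: C3, N2, N1, C4, C7, and back to C3. That is a ring of five. In the drawing C3-N2 drops to a single bond. C7-C4 drops to a double bond. C3 now has four different neighbours, so it is a stereocentre.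

I note which end meets which. The substituted carbon C3 goes to the hydrogen-bearing C7. The terminal nitrogen N1 goes to C4, the carbon with the trifluoromethyl group.

Now my questions. How high is the climb? Where on the path does the transition state lie? How long are the two new bonds near the top? Do the two of them change in one go, or is there a stop on the way?

I need conventions in place. For the energies, barriers are counted from the complex of the two partners; unless something else is named they are given in electronic energy, in the gas phase, at B3LYP-D3(BJ)/def2-SVP. For the bonds, bond orders are Wiberg bond orders in the IAO basis.

I walk the path from the reactant end. The things to watch are the two gaps across which the partners join, and the energy beside them. The calculation finds that 25% into the stretch of the path in which the bonds change, the electronic energy at B3LYP-D3(BJ)/def2-SVP in the gas phase stands at 8.4 kcal/mol above the complex of the two partners; C3-C7 is 2.31 Å long (bond order 0.23), N1-C4 is 2.44 Å long (0.17).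

Where is the top? On this path the transition state comes at 29% of the stretch of the path in which the bonds change. There the reacting atoms form a ring of five atoms. In the computed bond changes, judged by how far the bond changes have come, the transition state is early.

How high is it? The saddle point means an 8.5 kcal/mol barrier in electronic energy above the complex of the two partners at B3LYP-D3(BJ)/def2-SVP in the gas phase. A single-point energy on the same geometry gives a 9.1 kcal/mol barrier in electronic energy above the complex of the two partners at ωB97M-V/def2-TZVP//B3LYP-D3(BJ)/def2-SVP in the gas phase.

Now the question of a stop on the way. Along the computed profile the path has a single stage. So I look for no intermediate between the partners and the ring.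

Next I ask where each new bond reaches its midpoint. For the carbon-carbon bond, C3-C7 is half changed at 44% of the stretch of the path in which the bonds change. For the nitrogen-carbon bond, N1-C4 is half changed at 58% of that stretch.

I go on to the product end. What remains to check is whether both gaps have come down to ordinary single-bond lengths, and where the energy stands once the ring is closed. Close to the end of the path, 97% into the stretch of the path in which the bonds change, the electronic energy at B3LYP-D3(BJ)/def2-SVP in the gas phase stands at 42.6 kcal/mol below the complex of the two partners; C3-C7 is 1.55 Å long (bond order 0.98), N1-C4 is 1.57 Å long (0.96).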